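`C#CC(=O)[C@@H]1[NH:8][CH2:5]1`

N8-H5 has to form and C5-H5 has to break in `C#CC(=O)[C@@H]1[NH:8][CH2:5]1>>C#CC(=O)[C@@H]1[NH2+:8][CH-:5]1`. This step is classed by the bonds that change in it: a hydrogen-nitrogen bond forms and a carbon-hydrogen bond breaks; the other members are steps that start from one molecule, taken from two public data sets and computed anew, that share this pattern. The sorting looks at the changing bonds and at which of them share an atom, at nothing beyond in the molecule; the members hold up to 9 non-hydrogen atoms.

What is the reactant? It is `C#CC(=O)[C@H]1[CH2:5][NH:8]1`, an aziridine: a three-membered ring of one nitrogen and two carbons. N8 is the ring nitrogen; it bears one hydrogen and is bonded to C5 and to the third ring atom, an unlabelled carbon. C5 is a ring methylene carbon, bearing H5 and one further hydrogen.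

What stands on the unlabelled ring carbon? It bears one hydrogen and an acyl group: a carbonyl carbon, double-bonded to oxygen, that carries a carbon-carbon triple bond ending in a terminal hydrogen. This ring carbon is the one stereocentre of the molecule, and C5 and N8 are each one bond from it.

Where does H5 go? C5 and N8 are bonded to each other, and H5 passes from the one neighbour to the other within a single molecule, with no partner taking part.

What is new in the product `C#CC(=O)[C@H]1[CH-:5][NH2+:8]1`? N8 now bears two hydrogens, the former H5 among them, and a formal positive charge; C5 bears one hydrogen and a formal negative charge.

Geometries from B3LYP-D3(BJ)/def2-SVP; on them electronic energies in the gas phase, barriers from the minimum at the reactant end of the path. At B3LYP-D3(BJ)/def2-SVP this step's barrier is 69.6 kcal/mol, at ωB97M-V/def2-TZVP 68.7 kcal/mol: a move by -0.9 kcal/mol. Among the 223 steps of its class computed alike the median move is -0.8 kcal/mol; between -2.2 kcal/mol and +1.9 kcal/mol lie eight of ten: this step lies inside that span. The class moves by -0.8 kcal/mol in the median, by less than its allowance; on a single step the median may help or not; what carries over to a next step computed alike is the barrier at B3LYP-D3(BJ)/def2-SVP plus the class's median, with an allowance of 2.7 kcal/mol, as an estimate of the barrier at ωB97M-V/def2-TZVP: the sum lay that near in eight of ten or more of the steps counted. Taken as it is, this step's barrier at B3LYP-D3(BJ)/def2-SVP misses the one at ωB97M-V/def2-TZVP by 0.9 kcal/mol; with the median added the sum reads 68.8 kcal/mol and misses by 0.1 kcal/mol: within the allowance. The 223 steps counted include this step.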